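The bonds at stake in `C[C:3](C#N)=[N+:8]=[N-:5].COC[C:4](C)=[S:2]>>COC[C@@:4]1(C)[N:5]=[N:8][C@@:3](C)(C#N)[S:2]1`: C3-S2 and N5-C4 are the two new bonds, C3-N8 drops to a single bond, and S2-C4 drops to a single bond. As drawn, from left to right, this step is a 1,3-dipolar cycloaddition of a diazo compound to a thiocarbonyl group.

Reading the partners, C3 carries a methyl group and the cyano group, N8 is the central nitrogen of the diazo unit, and N5 is its terminal nitrogen. On the other side, C4 carries a methyl group and a methoxymethyl group, and S2 is the thiocarbonyl sulfur. As drawn, S2 ends up joined to both carbons, and N5 to C4, so a ring closes. That ring has five atoms: C3, S2, C4, N5 and N8. The formal charges on N8 and N5 are gone in the product, and C3 and C4 are both stereocentres there.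

Note to self: one saddle point, several numbers for it. How high is the barrier of this step? What is it counted from? How far does the number move when the zero, the level or the medium changes?

Fix the terms of the count: the level is ωB97M-V/def2-TZVP//B3LYP-D3(BJ)/def2-SVP in the gas phase, the energies are given in electronic energy and a barrier is counted from the separated molecules, unless something else is named. For this saddle point the calculation gives a barrier that comes to 9.3 kcal/mol above the separated molecules, in electronic energy at ωB97M-V/def2-TZVP//B3LYP-D3(BJ)/def2-SVP in the gas phase.

Two partners can also sit together in a complex, and that minimum at the reactant end of the path is a starting point of its own. From there the same saddle point carries a barrier that comes to 14.9 kcal/mol above the complex of the two partners, in electronic energy at ωB97M-V/def2-TZVP//B3LYP-D3(BJ)/def2-SVP in the gas phase.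

How far apart do the two zeros lie for the method that made the geometries? Counted from the complex of the two partners the barrier in electronic energy at B3LYP-D3(BJ)/def2-SVP in the gas phase is 7.8 kcal/mol higher than counted from the separated molecules. One caution: in a basis of this size each partner borrows the other's basis functions once the two are close, which lowers the complex and the transition state by a few kcal/mol against the separated molecules (basis-set superposition).

On to the level of theory. The structures stay as they are, and the method that supplies the energy on them is swapped. One set of structures, the saddle point and the minima on both sides as optimised at B3LYP-D3(BJ)/def2-SVP, gives a barrier in electronic energy above the separated molecules in the gas phase of 4.7 kcal/mol at B3LYP-D3(BJ)/def2-SVP, 13.2 kcal/mol at B3LYP/6-31G(d), 4.2 kcal/mol at PBE0-D3(BJ)/def2-SVP and 9.3 kcal/mol at ωB97M-V/def2-TZVP.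

Each of these values can be set against the one from the method that made the geometries. In electronic energy in the gas phase, the change from B3LYP-D3(BJ)/def2-SVP to B3LYP/6-31G(d)//B3LYP-D3(BJ)/def2-SVP raises the barrier, counted from the separated molecules, by 8.5 kcal/mol. Then the second comparison: in electronic energy in the gas phase, the change from B3LYP-D3(BJ)/def2-SVP to PBE0-D3(BJ)/def2-SVP//B3LYP-D3(BJ)/def2-SVP moves the barrier, counted from the separated molecules, by 0.5 kcal/mol: the two values count as about the same.

What does a continuum medium do to the count? The barrier, counted from the separated molecules, rises by 2.1 kcal/mol on the way from the gas phase into a conductor-like polarizable continuum model of acetonitrile, at B3LYP-D3(BJ)/def2-SVP, in electronic energy, and the barrier, counted from the separated molecules, rises by 1.8 kcal/mol on the way from the gas phase into the SMD (solvation model based on density) continuum model of acetonitrile, at B3LYP-D3(BJ)/def2-SVP, in electronic energy. The other solvent goes through the same two models: the barrier, counted from the separated molecules, rises by 1.1 kcal/mol on the way from the gas phase into a conductor-like polarizable continuum model of toluene, at B3LYP-D3(BJ)/def2-SVP, in electronic energy, and the barrier, counted from the separated molecules, rises by 1.2 kcal/mol on the way from the gas phase into the SMD (solvation model based on density) continuum model of toluene, at B3LYP-D3(BJ)/def2-SVP, in electronic energy.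

Where does the step lead, once the ring is closed? The path shows a -19.6 kcal/mol reaction energy between the minima at the two ends of the path, in electronic energy at B3LYP-D3(BJ)/def2-SVP in the gas phase. The step has a -27.6 kcal/mol reaction energy between the minima at the two ends of the path, in electronic energy at ωB97M-V/def2-TZVP//B3LYP-D3(BJ)/def2-SVP in the gas phase.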